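Seeing `C/[N:5]=[N+:8](\C)[N-:9]C(=O)C(F)(F)F.FC(F)(F)[C:6]#[CH:3]>>C[N:5]1[N:8](C)[N:9](C(=O)C(F)(F)F)[C:6](C(F)(F)F)=[CH:3]1`, the forecaster thought that the two ends of the three-nitrogen chain would be unequal.

The step drawn here, read from left to right, is a 1,3-dipolar cycloaddition of an azimine to an alkyne.

What do the drawn structures show? Partner A is `C/[N:5]=[N+:8](\C)[N-:9]C(=O)C(F)(F)F`, which bears N5, N8 and N9, and partner B is `[CH:3]#[C:6]C(F)(F)F`, which bears C3 and C6. In partner A the central nitrogen N8 bears a methyl group and the formal positive charge. N5 bears the other methyl group, and N9 bears the formal negative charge and the trifluoroacetyl group. In partner B the triple bond C3-C6 joins a terminal carbon, C3, which bears hydrogen, to C6, which bears the trifluoromethyl group. Two bonds form, N5-C3 and N9-C6. N5-N8 drops to a single bond, and C3-C6 is drawn as a double bond in the product. The product has a ring of five atoms: N5, N8, N9, C6 and C3.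

Which new bond would be the shorter at the transition state? The forecaster reasoned that the trifluoroacetyl group would pull the lone pair of N9 into its carbonyl and make N9 the poorer nucleophile. N5, with only a methyl group, was thought to be the more nucleophilic end. The forecaster argued that the trifluoromethyl group would make C3 the site of attack, since negative character would then develop on C6 beside that group. It concluded that N5-C3 should be the shorter bond at the transition state and that N9-C6 should be the longer one, and it guessed a length for each.

How high would the barrier be? The forecaster judged azimines to be reactive and this alkyne to be strongly activated. It inferred a value for the barrier from those two judgements.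

Where would the transition state stand on the path? The forecaster reasoned that the step should be strongly exergonic, with the charge separation of partner A quenched. It concluded that the transition state should be central, with both new bonds clearly forming.

Now to the calculation, and to the height of the barrier. Barriers are counted from the complex of the two partners; unless something else is named they are given in free energy (harmonic, 1 atm), in the gas phase, at B3LYP-D3(BJ)/def2-TZVP//B3LYP-D3(BJ)/def2-SVP. An initial figure for the saddle point is a 5.1 kcal/mol barrier in electronic energy above the separated molecules at B3LYP-D3(BJ)/def2-SVP in the gas phase. The figure for the step as counted here is a 17.3 kcal/mol barrier in free energy (harmonic, 1 atm) above the complex of the two partners at B3LYP-D3(BJ)/def2-TZVP//B3LYP-D3(BJ)/def2-SVP in the gas phase. The blind forecast of 22.0 kcal/mol for the barrier in free energy (harmonic, 1 atm) above the complex of the two partners at B3LYP-D3(BJ)/def2-TZVP//B3LYP-D3(BJ)/def2-SVP in the gas phase lies 4.7 kcal/mol over the calculated value.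

What does it cost to bring the two molecules into the shape they have at the saddle point? The electronic distortion energy of partner A at B3LYP-D3(BJ)/def2-SVP in the gas phase, 10.5 kcal/mol, and that of partner B, 10.3 kcal/mol, are about the same. Set against this cost stands an electronic interaction energy of -15.6 kcal/mol between the two distorted partners at the transition state at B3LYP-D3(BJ)/def2-SVP in the gas phase.

How long are the new bonds at that point? The optimised structure has an N5-C3 distance of 2.12 Å at the transition state. The forecast of 2.15 Å for N5-C3 is 0.03 Å longer than the calculated value and counts as a hit. For the other new bond the structure has an N9-C6 distance of 2.19 Å. The forecast of 2.35 Å for N9-C6 is 0.16 Å longer than the calculated value. The ring then closes with an N5-C3 distance of 1.41 Å at the product end of the path and an N9-C6 distance of 1.43 Å.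

Which way does charge move between the two molecules? Charges are IAO charges and bond orders are Wiberg bond orders in the IAO basis, at B3LYP-D3(BJ)/def2-SVP. Partner A has given up 0.06 e of charge at the transition state, and partner B has taken up 0.06 e of charge at the transition state. The frontier orbitals offer two routes for that flow. The gap from the HOMO of partner A to the LUMO of partner B at B3LYP-D3(BJ)/def2-SVP, 6.7 eV, and the gap from the HOMO of partner B to the LUMO of partner A at B3LYP-D3(BJ)/def2-SVP, 6.6 eV, are about the same.

What lies at the far end of the path? The calculation places there a reaction energy in free energy (harmonic, 1 atm) between the minima at the two ends of the path at B3LYP-D3(BJ)/def2-TZVP//B3LYP-D3(BJ)/def2-SVP in the gas phase that comes to -45.0 kcal/mol.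

How far have the bonds come at the saddle point, then? The two new bonds stand at an N5-C3 bond order of 0.35 at the transition state and an N9-C6 bond order of 0.28. The bonds of the chain and of the alkyne stand at an N5-N8 bond order of 1.35, an N8-N9 bond order of 1.26 and a C3-C6 bond order of 2.49. N5-C3 has covered 31% of the way to its product bond order, and N9-C6 has covered 27% of the way to its product bond order. On average the two forming bonds stand at 29% of their change in bond order. At the transition state, N5-C3 and N9-C6 are about equally far along. Along the path the bonds change in one stage. The blind forecast that the transition state would be central does not hold: the saddle point is early.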